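`O=c1o[c:4](C(F)(F)F)[cH:8][cH:6][cH:3]1.C[C:7]#[CH:9]`

When the group on C4 is exchanged, trifluoromethyl for methoxy, which charge at the transition state goes with the barrier of this ring-forming addition?

The case is narrow: two members, one varied position, and this discussion claims nothing beyond them. The trifluoromethyl member is drawn as `O=c1o[c:4](C(F)(F)F)[cH:8][cH:6][cH:3]1.C[C:7]#[CH:9]>>C[C:7]1=[CH:9][C@H:3]2C(=O)O[C@:4]1(C(F)(F)F)[CH:8]=[CH:6]2`. The methoxy member starts instead from `COc1cccc(=O)o1`, and its partner is the same alkyne, `C#CC`.

Reading the drawings, two bonds form in both members, C3-C9 and C4-C7. The alkyne carbon C7 bears the methyl group, and C9 bears hydrogen. In the ring, C6-C8 rises to a double bond, while C3-C6 and C8-C4 each drop to a single bond. C9-C7, drawn triple in the alkyne, is drawn double in the product. The carbonyl carbon and the ring oxygen stay bonded to each other and end as a bridge.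

The varied group stands on C4 itself, an atom that gains a bond in this step. C4 also carries the ring oxygen. Three questions open from here. What does the exchange do to the barrier? Does it touch only the new bond at C4, or C3-C9 as well? Where, on the reacting carbons, does charge differ?

Throughout, unless something else is named, barriers are counted from the separated molecules and given in electronic energy, in the gas phase, at ωB97M-V/def2-TZVP//B3LYP-D3(BJ)/def2-SVP. For the barrier itself, in the calculation going from the trifluoromethyl member to the methoxy member raises the barrier in electronic energy above the separated molecules at ωB97M-V/def2-TZVP//B3LYP-D3(BJ)/def2-SVP in the gas phase by 1.4 kcal/mol, from 24.5 kcal/mol to 25.9 kcal/mol. A second comparison belongs beside that one: the barrier in electronic energy above the separated molecules at B3LYP-D3(BJ)/def2-SVP in the gas phase for the trifluoromethyl member, 19.3 kcal/mol, is lower than that for the methoxy member, 22.1 kcal/mol.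

Now the saddle points. Here, by bond order is meant the Wiberg bond order in the IAO basis, by charge the IAO charge, at B3LYP-D3(BJ)/def2-SVP. As for their position on the path, the transition state is early in both members. The inquiry begins at the substituted carbon and then crosses the ring: how far has C4-C7 come in each member, and how far C3-C9? On these bonds and on the alkyne's terminal carbon, the two members are about the same in the share of its change in bond order that C3-C9 has made, the share of its change in bond order that C4-C7 has made and the charge on C9, all at the transition state.

Where does the step end? The products are drawn as `CC1=C[C@@H]2C=C[C@@]1(C(F)(F)F)OC2=O` for the trifluoromethyl member and `CO[C@]12C=C[C@H](C=C1C)C(=O)O2` for the methoxy member. In the calculation, the reaction energy in electronic energy between the separate, relaxed molecules of the two sides at ωB97M-V/def2-TZVP//B3LYP-D3(BJ)/def2-SVP in the gas phase for the methoxy member, -34.3 kcal/mol, is higher than that for the trifluoromethyl member, -40.1 kcal/mol.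

The charges on the remaining reacting carbons come next. Start at C4, the carbon that bears the group: the charge on C4 at the transition state of the trifluoromethyl member, 0.15 e, is more negative than that at the transition state of the methoxy member, 0.41 e. The alkyne carbon joining it is C7, and there the charge on C7 at the transition state of the trifluoromethyl member, -0.01 e, is more positive than that at the transition state of the methoxy member, -0.07 e. The ring's other reacting carbon carries charge too: the charge on C3 at the transition state of the trifluoromethyl member, -0.17 e, is more positive than that at the transition state of the methoxy member, -0.20 e.

Does the charge on C7 go along with the barrier here?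

In this pair the lower barrier in electronic energy above the separated molecules at ωB97M-V/def2-TZVP//B3LYP-D3(BJ)/def2-SVP in the gas phase goes with the less negative charge on C7 at the transition state.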